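`C/[N:9]=[N+:8](\C)[N-:6]C.[CH2:4]=[CH2:5]>>C[N:9]1[N:8](C)[N:6](C)[CH2:5][CH2:4]1`

`COC(=O)[N-:6]/[N+:8](C)=[N:9]/C.[CH2:4]=[CH2:5]>>COC(=O)[N:6]1[N:8](C)[N:9](C)[CH2:4][CH2:5]1`

The two reactions shown share their class: either one, taken from left to right as drawn, is a 1,3-dipolar cycloaddition of an azimine to an alkene.

The methyl member and the methoxycarbonyl member share the same reacting framework. On the left-hand side of each stand two separate molecules: ethene, with its double bond between C4 and C5, and an open chain of three nitrogen atoms, N9, N8 and N6, with a methyl group on N9 and another on N8. In this chain, N9 is joined to N8 by a double bond and N8 to N6 by a single bond; N8 bears a formal positive charge and N6 a formal negative charge. On the right-hand side of each stands one molecule, a saturated ring of five atoms in the sequence N9, N8, N6, C5, C4, with no formal charges. N9-C4 is a new bond, and N6-C5 is a new bond. N9-N8 drops to a single bond, and C4-C5 drops to a single bond. The one group changed is the group on N6: a methyl group in the methyl member, a methoxycarbonyl group, attached through its carbonyl carbon, in the methoxycarbonyl member. On both sides of each reaction, this group sits directly on N6, an atom whose bonds change.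

One definition serves both members: right-hand side less left-hand side, taken between the separate, relaxed molecules of the two sides; the reaction energies compared are electronic ones, for the gas phase; two reaction energies within 1.0 kcal/mol of each other are too close to call; otherwise the more negative one is named as the lower; the four numbers rest on the structures optimised at B3LYP-D3(BJ)/def2-SVP.

At B3LYP-D3(BJ)/def2-SVP, -32.4 kcal/mol is computed as the reaction energy of the methyl member, -47.7 kcal/mol as that of the methoxycarbonyl member, so that the methoxycarbonyl member lies 15.3 kcal/mol lower.

At ωB97M-V/def2-TZVP the methyl member shows a reaction energy of -35.4 kcal/mol, the methoxycarbonyl member one of -49.5 kcal/mol; the methoxycarbonyl member's reaction energy is the lower of the two, by 14.1 kcal/mol.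

The difference, the methoxycarbonyl member's reaction energy less the methyl member's, is itself a reaction energy: that of a formal exchange, the methoxycarbonyl member's reaction run forwards and the methyl member's run backwards.

As the level changes, the methyl member's reaction energy shifts by -3.0 kcal/mol, the methoxycarbonyl member's by -1.8 kcal/mol; that takes the difference from -15.3 kcal/mol to -14.1 kcal/mol: a change of 1.2 kcal/mol.

In this class, where 289 pairs of 214 reactions are counted, the median shift of a reaction energy is 1.4 kcal/mol in size, the median change of a difference 0.8 kcal/mol; eight in ten differences change by 1.4 kcal/mol or less; a lower member can be named at B3LYP-D3(BJ)/def2-SVP in 224 pairs: at ωB97M-V/def2-TZVP the same member is lower in 203, the other in none, and the call is too close in 21; this pair is part of that count.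

In the case of one more pair from this class, take the difference as it stands at B3LYP-D3(BJ)/def2-SVP and use that value at ωB97M-V/def2-TZVP: eight pairs out of ten stay within 1.4 kcal/mol; the ranking is kept in 203 of 224 ranked pairs; the 0.8 kcal/mol of a difference compares with 1.4 kcal/mol for a reaction energy on its own: larger, though not double; whether either level is right in itself, these counts do not say.

Held against that rule, this pair's difference changes by 1.2 kcal/mol, within the rule's 1.4 kcal/mol; the methoxycarbonyl member stays the lower member, at B3LYP-D3(BJ)/def2-SVP and at ωB97M-V/def2-TZVP.

How often such an estimate holds was counted on some computed cases of the class; for further cases it may hold less often.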